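`C1[C@@H:5]2[O:12][CH2:10][C:14](=[O:1])[C@H:15]12` starts the first reaction and `C=[C:9](/[CH:3]=[N:7]\O)[CH:16](C)[CH3:13]` starts the second.

Take the first molecule. It is a bicyclic ketone: a three-membered carbon ring and a five-membered ring share the two carbons C5 and C15. The five-membered ring runs C5, O12, C10, C14, C15 and back to C5. O12 is an ether oxygen between the fusion carbon C5 and the methylene C10. C14 is the carbonyl carbon, placed between C10 and C15, and its oxygen O1 is outside the ring. The third corner of the small ring is an unlabelled methylene that takes no part in the change. Hydrogens: two on that methylene, two on C10, one each on C5 and C15.

The whole change is `C1[C@@H:5]2[O:12][CH2:10][C:14](=[O:1])[C@H:15]12>>[O:12]=[CH2:10].C1[CH:5]=[CH:15]1.[O+:1]#[C-:14]`. Three bonds break: C14-C15, O12-C5 and C14-C10. No bond forms. With both of its ring bonds cut, C14 leaves with O1 as carbon monoxide, `[C-:14]#[O+:1]`, and C14-O1 rises to a triple bond. C10-O12 rises to a double bond, and that fragment is formaldehyde, `[CH2:10]=[O:12]`. C5-C15 rises to a double bond inside the three-membered ring, which gives cyclopropene, `[CH:15]1=[CH:5]C1`. One molecule ends as three; the five-membered ring is gone, and the small ring survives with an alkene in it. Every hydrogen stays on the carbon it started on. At the saddle point five of the six named atoms form a ring, namely C5, O12, C10, C14 and C15, and O1 is the one outside it.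

Now the second molecule, an open-chain oxime. C9 is the hub. It carries a terminal methylene through a double bond, the oxime carbon C3, and the isopropyl carbon C16. C3 is doubly bonded to N7, and N7 bears a hydroxyl group. C16 holds two methyl groups: one is unlabelled, the other is C13, and H13 is one of the three hydrogens on C13.

Written out in full, the second reaction is `C=[C:9](/[CH:3]=[N:7]\O)[CH:16](C)[CH3:13]>>C[CH:16]=[CH2:13].C=[C:9]=[CH:3][NH:7]O`. One bond forms, N7-H13. Two bonds break, C13-H13 and C16-C9. C16-C13 rises to a double bond, C9-C3 rises to a double bond, and C3-N7 drops to a single bond. What was the isopropyl group departs as propene, `[CH2:13]=[CH:16]C`, having handed H13 over. C9 ends with double bonds on both sides, one to the old methylene and one to C3. The other product, `C=[C:9]=[CH:3][NH:7]O`, is an allene whose end carbon C3 holds a nitrogen bearing both H13 and the hydroxyl group. The hydroxyl hydrogen stays where it was. The reacting atoms N7, H13, C13, C16, C9 and C3 form a ring of six at the saddle point.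

Alike, read off the drawings: each is a fragmentation of a single molecule, each cuts single bonds at carbon and leaves new multiple bonds in the fragments, and each has its reacting atoms arranged around a ring. Unlike: a fused bicycle against a chain; three fragments against two; oxygen as the sole heteroatom against nitrogen and oxygen; a carbonyl group expelled whole against a hydrogen handed from carbon to nitrogen; pure bond cutting against cutting with one new bond. Plenty differs, worth remembering when I reread these notes.

Sorted by what the drawings show, in the second reaction a hydrogen is among the atoms whose bonds form or break, in the first reaction none is; both start from one molecule and end as more than one.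

All barriers here stand at ωB97M-V/def2-TZVP on geometries from B3LYP-D3(BJ)/def2-SVP in the gas phase; each barrier is counted from the minimum at the reactant end of the path. A frequency calculation at B3LYP-D3(BJ)/def2-SVP gives the zero-point and thermal terms; the temperature is 298.15 K. The first reaction's barrier in kcal/mol: electronic energy 83.2; with zero-point energy 77.4; enthalpy 78.8; free energy (harmonic, 1 atm) 75.7; free energy (low modes after Grimme, 1 M) 75.9. For the second reaction, in kcal/mol: 79.0 in electronic energy, 73.3 with zero-point energy, 73.5 as an enthalpy, 73.7 as a free energy (harmonic, 1 atm), 73.3 as a free energy (low modes after Grimme, 1 M). From 1 atm to 1 M neither free-energy barrier moves: in each reaction one species becomes one saddle point. What is left of the last step once the standard state is set aside, +0.2 in the first reaction and -0.4 kcal/mol in the second, is the low modes' treatment after Grimme.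

Ring ketone beside oxime, zero-point energy shifts the first reaction's barrier by -5.8 and the second's by -5.7 kcal/mol: the two steps are about the same. Counting off the drawings, the ketone has six bonds from carbon to hydrogen, and the oxime has ten of those and one in the hydroxyl group; above 2,500 cm-1 the first reaction has six modes in the reactant and six at the saddle point, the second eleven and ten; in both the first count equals the number of bonds to hydrogen atoms. C13-H13 is the bond to hydrogen that breaks in the second reaction, and the modes above 2,500 cm-1 move the first reaction's barrier by -0.4 and the second's by -4.4 kcal/mol: the second reaction's part is the lower by 4.0 kcal/mol; all other modes together move the first's by -5.4 and the second's by -1.3 kcal/mol. With a hydrogen on the move in just one partner, this pair's two zero-point steps are about the same; in 78 of 100 pairs of this kind the zero-point step is the lower where a hydrogen is among the atoms whose bonds form or break. Next, the ketone beside its own kind: among the 206 reactions from one molecule with no hydrogen among the atoms whose bonds form or break, whose changing bonds close a ring of five, the zero-point step has a median of -2.5 and its first and last tenth at -4.4 and -0.4 kcal/mol: the first reaction's, -5.8 kcal/mol, lies below the first. The oxime gets the same treatment: -5.7 kcal/mol is the second reaction's zero-point step; the 624 reactions from one molecule, where a hydrogen goes from carbon to nitrogen, have a median of -3.9, with the first tenth at -4.9 and the last at -3.1 kcal/mol: it lies below the first. Back to both fragmentations side by side, in electronic energy the first reaction's barrier is the higher by 4.2 kcal/mol, in free energy (low modes after Grimme, 1 M) by 2.6 kcal/mol: the gap has shrunk by 1.6 kcal/mol.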